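Question: how high is the barrier for the step `C=[CH:5][N:7](C)[C:6](=O)[NH2:4]>>C[N:7]=[C:6]=O.C=[CH:5][NH2:4]`, and what does its transition state look like when a forecast made from the structures alone is set against the calculation?

The forecaster could see the reactant `C=[CH:5][N:7](C)[C:6](=O)[NH2:4]`, the products `C[N:7]=[C:6]=O` and `C=[CH:5][NH2:4]`, the list of bonds that change, and the method to be used. It could see no energy, no length and no bond order.

The drawn structures say this much. C5 is the vinyl carbon bound to N7, the nitrogen that also carries the methyl group. N4 is the terminal amino nitrogen on the carbonyl carbon C6. In the step N4-C5 forms, N7-C5 breaks and C6-N4 breaks, while N7-C6 rises to a double bond. The reacting atoms N4, C6, N7 and C5 form a ring of four atoms at the transition state.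

The forecaster reasoned that an exchange of bonds within such a small ring is orbitally awkward and should be costly. It thought that the vinyl group would give the migrating carbon no help. It reasoned that the lone pair on N4 would be partly engaged with the carbonyl group and would attack C5 reluctantly. Against this, the forecaster judged the two products to be stable molecules, so the climb was expected to be high without being extreme. For the geometry, the forecaster argued that the new bond should be substantially advanced to compensate for the two breaking bonds. Both breaking bonds were therefore expected to be clearly stretched yet still connected, and to about the same length as each other. The saddle point should then lie roughly midway between reactant and products.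

Now the geometry of the optimised saddle point. The vinyl carbon's old bond goes from N7-C5 at 1.40 Å at the reactant end of the path to N7-C5 at 1.74 Å at the transition state. On this bond, the forecast of 1.92 Å for N7-C5 came out 0.18 Å too long. The urea bond to the amino nitrogen starts as C6-N4 at 1.37 Å at the reactant end of the path and is found as C6-N4 at 1.56 Å at the transition state. The forecast of 1.90 Å for C6-N4 came out 0.34 Å too long. The new bond appears as N4-C5 at 1.62 Å, and the vibrational analysis yields a single imaginary frequency of 543i cm-1.

For the energy a convention is needed: barriers are counted from the minimum at the reactant end of the path; unless something else is named they are given in electronic energy, in the gas phase, at ωB97M-V/def2-TZVP//B3LYP-D3(BJ)/def2-SVP. The calculation finds a 69.1 kcal/mol barrier in electronic energy above the minimum at the reactant end of the path at ωB97M-V/def2-TZVP//B3LYP-D3(BJ)/def2-SVP in the gas phase. Concerning the height of the climb, the blind forecast of 50.0 kcal/mol for the barrier in electronic energy above the minimum at the reactant end of the path at ωB97M-V/def2-TZVP//B3LYP-D3(BJ)/def2-SVP in the gas phase came out 19.1 kcal/mol too low. The products lie at an 18.5 kcal/mol reaction energy in electronic energy between the minima at the two ends of the path at ωB97M-V/def2-TZVP//B3LYP-D3(BJ)/def2-SVP in the gas phase.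

How far have the bonds come at the saddle point? Here charges are IAO charges and bond orders are Wiberg bond orders in the IAO basis, at B3LYP-D3(BJ)/def2-SVP. In these terms N4-C5 has made 62% of its change in bond order at the transition state, N7-C5 has made 49% of its change in bond order and C6-N4 has made 35% of its change in bond order. Over the ring, on average the three forming and breaking bonds stand at 49% of their change in bond order. As to where the saddle point lies along the path, the blind forecast that the transition state would be central holds: the saddle point is central.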